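`C[Si](C)(C)/[CH:4]=[CH:7]/[CH:5]=[CH2:3].N#C[C:8]#[CH:1]>>C[Si](C)(C)[C@@H:4]1[CH:7]=[CH:5][CH2:3][CH:1]=[C:8]1C#N`

`COB(OC)/[CH:4]=[CH:7]/[CH:5]=[CH2:3].N#C[C:8]#[CH:1]>>COB(OC)[C@H:4]1[CH:7]=[CH:5][CH2:3][CH:1]=[C:8]1C#N`

Taken from left to right as drawn, each of the two reactions is a Diels-Alder reaction with an alkyne as the dienophile.

Same in the trimethylsilyl member and the dimethoxyboryl member: the left-hand side pairs a diene with an alkyne. The diene has double bonds C3-C5 and C7-C4, joined through the single bond C5-C7. The alkyne has a triple bond C1-C8, with a hydrogen on C1 and the cyano group on C8. The right-hand side is one molecule, a six-membered carbon ring running C4, C7, C5, C3, C1, C8 and back to C4. Two bonds form, between the same atoms in both members: C3-C1 and C4-C8. C5-C7 rises to a double bond. C3-C5 and C7-C4 each drop to a single bond. C1-C8, triple on the left, is double on the right. No pair of atoms bonded on the left comes apart on the right.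

The one changed group is the trimethylsilyl group in the trimethylsilyl member and the dimethoxyboryl group in the dimethoxyboryl member, attached through silicon and through boron respectively. It sits directly on C4, an atom whose bonds change, on both sides: on the left at one end of the diene, on the right on the ring carbon bonded to C7 and C8.

A reaction energy is, for both members, the difference between the separate, relaxed molecules of the two sides, left-hand side subtracted from right-hand side; only the level changes; the reaction energies stay electronic and in the gas phase; reactants and products keep the structures optimised at B3LYP-D3(BJ)/def2-SVP, at whichever level their energy is computed; a difference of 1.0 kcal/mol or less is too close to call; above that, the lower reaction energy is the more negative or less positive one.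

At B3LYP/def2-SVP, -58.6 kcal/mol is computed as the reaction energy of the trimethylsilyl member, -55.6 kcal/mol as that of the dimethoxyboryl member; the difference comes to 3.0 kcal/mol, and the lower value belongs to the trimethylsilyl member.

The trimethylsilyl member's reaction energy at B3LYP-D3(BJ)/def2-SVP amounts to -69.5 kcal/mol, the dimethoxyboryl member's to -64.5 kcal/mol; the two differ by 5.0 kcal/mol, with the trimethylsilyl member the lower.

The dimethoxyboryl member's reaction energy less the trimethylsilyl member's equals the energy of an exchange on paper, in which the dimethoxyboryl member's reaction runs forwards and the trimethylsilyl member's backwards.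

The shifts from B3LYP/def2-SVP to B3LYP-D3(BJ)/def2-SVP are -10.9 kcal/mol (the trimethylsilyl member) and -8.9 kcal/mol (the dimethoxyboryl member): the difference goes from +3.0 kcal/mol to +5.0 kcal/mol, a change of 2.0 kcal/mol.

From 157 reactions of this class 112 pairs were formed and counted: one reaction energy shifts by 9.1 kcal/mol and a pair's difference by 0.3 kcal/mol (median sizes); in eight pairs out of ten the difference changes by 0.8 kcal/mol at most; a lower member can be named at B3LYP/def2-SVP in 89 pairs: at B3LYP-D3(BJ)/def2-SVP the same member is lower in 87, the other in none, and the call is too close in 2; this pair was itself counted for the class.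

In the case of one more pair from this class, the difference at B3LYP-D3(BJ)/def2-SVP can be put equal to the one at B3LYP/def2-SVP, a rule that is off by 0.8 kcal/mol or less eight times out of ten; the ranking is kept in 87 of 89 ranked pairs; a difference changes by 0.3 kcal/mol in the median, a reaction energy on its own shifts by 9.1 kcal/mol: at least twice as much; the 0.8 kcal/mol reflects how the differences scatter, not how accurate either level is.

This pair: a change of 2.0 kcal/mol in the difference, outside the 0.8 kcal/mol that covers eight pairs in ten; and the trimethylsilyl member keeps the lower reaction energy from B3LYP/def2-SVP to B3LYP-D3(BJ)/def2-SVP.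

How often such an estimate holds was counted on some computed cases of the class; for further cases it may hold less often.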